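`[CoH:3]<-1(<-[P:4](C)(C)c2ccccc2)(<-[C-]#[O+])(<-[CH2:5]=[CH:1]1Cn1c(=O)n(nn1)-c1ccccc1Cl)<-[C-]#[O+]`

Your organic partner is an allyl group on a tetrazolone ring that carries an ortho-chlorophenyl group, and its alkene, C1 and C5, is held side-on by Co3. Here is the step, and keep your eye on the metal as you read it. `[CoH:3]<-1(<-[P:4](C)(C)c2ccccc2)(<-[C-]#[O+])(<-[CH2:5]=[CH:1]1Cn1c(=O)n(nn1)-c1ccccc1Cl)<-[C-]#[O+]>>[Co:3](<-[C-]#[O+])(<-[C-]#[O+])(<-[P:4](C)(C)c1ccccc1)[C@H:1]([CH3:5])Cn1c(=O)n(nn1)-c1ccccc1Cl`. In kind, the step is an insertion of an alkene into a cobalt-hydrogen bond that gives the branched alkyl. What else sits on the metal? In the starting complex Co3 bears dimethylphenylphosphine and two carbon monoxide ligands. You also find H3 bonded directly to Co3. Which atoms move? C5-H3 forms, and Co3-H3 and Co3-C5 pass into an agostic contact. On the end side of the drawing, C1 is bonded to Co3 and carries C5, now a methyl group, along with the methylene that leads to the ring. Though it is not drawn, at the end H3 and C5 are still held by Co3, an agostic contact. The tetrazolone ring and its chlorophenyl group stay untouched.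

What does the drawing leave open? How does the alkene stand? At the start the alkene is already lined up with the bond from Co3 to H3. Where is the phosphine? At the start P4 stands beside H3 on Co3, and at the end it still stands beside H3. How many ligand arrangements were tried? One arrangement of the ligands was computed. And the spin? All three points were treated as singlets. Did the rest of the molecule get a look? No other reactive group of the molecule was tried. This is one step of the cycle, from a complex taken as formed.

Now turn to the shape. The coordinates and energies are those of the neural network potential OrbMol v2; OrbMol v2 was fitted to ωB97M-V/def2-TZVPD, and a small network trained at this level on like steps corrected energies and geometries alike. Follow the hydrogen first. In the first minimum Co3-H3 is 1.49 Å, at the transition state 1.50 Å, in the second minimum 1.73 Å. At the saddle point C5-H3 is 1.64 Å, in the second minimum 1.17 Å. The angle Co3-H3-C5 measures 85° at the transition state. Now take the alkene carbons. In the first minimum C1-C5 is 1.37 Å, at the transition state 1.40 Å, in the second minimum 1.49 Å. Co3-C5 comes to 2.12 Å at the transition state, against 2.15 Å in the first minimum and 2.19 Å in the second minimum. At the transition state Co3-C1 is 2.07 Å, in the second minimum 1.95 Å. And the phosphorus? Co3-P4 runs from 2.15 Å in the first minimum to 2.19 Å in the transition structure and to 2.24 Å in the second minimum.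

What about the energies? Values are gas-phase electronic energy, measured from the first minimum. You pay a climb of 2.7 kcal/mol to the saddle point. The barrier is that of a single initial conformer. The second minimum sits 4.3 kcal/mol below the first. Returning takes 7.0 kcal/mol for the reverse step. In one direction, forward or back, the barrier is near the error of the method. Zero-point energy is not part of the electronic energies, and a hydrogen moves in this step. Which carbon ends on cobalt was set by the drawing and not found by the calculation.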